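`C/[CH:3]=[CH:1]\Cl.Fc1cc(F)cc([C:4](=[O:8])[O:6][OH:2])c1>>C[C@@H:3]1[C@H:1](Cl)[O:2]1.Fc1cc(F)cc([C:4]([OH:8])=[O:6])c1`

`C/[CH:3]=[CH:1]\CO.Fc1cc(F)cc([C:4](=[O:8])[O:6][OH:2])c1>>C[C@H:3]1[C@@H:1](CO)[O:2]1.Fc1cc(F)cc([C:4]([OH:8])=[O:6])c1`

One class holds both reactions shown: taken from left to right as drawn, either one is an epoxidation of an alkene by a peracid (the Prilezhaev reaction).

The single change between the two structures is the group on C1: a chlorine atom in the chloro member, a hydroxymethyl group in the hydroxymethyl member. On the left-hand side of each reaction stand the alkene, with a methyl group on C3 and a double bond between C3 and C1, and the peracid, whose aryl ring carries two fluorine atoms and whose carbon C4 holds the double-bonded O8 and the chain O6-O2-H2. On the right-hand side stand an epoxide, a three-membered ring holding one oxygen atom, and the carboxylic acid of the same aryl ring. The right-hand side has three bonds that the left-hand side lacks: C3-O2 and C1-O2, which close the ring, and H2-O8. Two bonds are gone: O2-H2 and O2-O6. C3-C1 drops to a single bond, C4-O8 drops to a single bond, and O6-C4 rises to a double bond. In the chloro member the chlorine atom is bonded directly to C1, one of the atoms whose bonds change, on both sides of the reaction. In the hydroxymethyl member the carbon of the group holds that position on C1 on both sides, and the oxygen of the group stands one atom further off. On the right-hand side C1 is a carbon of the epoxide, so the group stands on the ring.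

What is compared throughout is the electronic reaction energy in the gas phase; a reaction energy is, for both members, the difference between the separate, relaxed molecules of the two sides, left-hand side subtracted from right-hand side; two reaction energies within 1.0 kcal/mol of each other are too close to call; otherwise the more negative one is named as the lower; reactants and products keep the structures optimised at B3LYP-D3(BJ)/def2-SVP, at whichever level their energy is computed.

The reaction energies at B3LYP-D3(BJ)/def2-SVP are -50.3 kcal/mol (the chloro member) and -54.5 kcal/mol (the hydroxymethyl member); the difference comes to 4.2 kcal/mol, and the lower value belongs to the hydroxymethyl member.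

At B3LYP-D3(BJ)/def2-TZVP the reaction energy of the chloro member is -47.6 kcal/mol and that of the hydroxymethyl member -51.0 kcal/mol; the difference comes to 3.4 kcal/mol, and the lower value belongs to the hydroxymethyl member.

The hydroxymethyl member's reaction energy less the chloro member's equals the energy of an exchange on paper, in which the hydroxymethyl member's reaction runs forwards and the chloro member's backwards.

The step from B3LYP-D3(BJ)/def2-SVP to B3LYP-D3(BJ)/def2-TZVP changes the reaction energy of the chloro member by +2.7 kcal/mol and that of the hydroxymethyl member by +3.5 kcal/mol; the difference was -4.2 kcal/mol and becomes -3.4 kcal/mol: a change of 0.8 kcal/mol.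

Within the class (570 counted pairs from 412 reactions), a reaction energy shifts by 2.9 kcal/mol in the median, a difference by 0.2 kcal/mol (sizes only); eight in ten differences change by 0.5 kcal/mol at most; a lower member is named at B3LYP-D3(BJ)/def2-SVP in 314 pairs; at B3LYP-D3(BJ)/def2-TZVP that member stays lower in 302, gives way in none, and the call is too close in 12; that count includes this pair.

For one more pair from the class, the difference at B3LYP-D3(BJ)/def2-SVP serves as the estimate at B3LYP-D3(BJ)/def2-TZVP, to within 0.5 kcal/mol eight times out of ten; the ranking is kept in 302 of 314 ranked pairs; one reaction energy alone shifts by 2.9 kcal/mol in the median, at least double the 0.2 kcal/mol of a difference; agreement between the two settings is counted; the accuracy of either level is a separate matter.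

In this pair the difference changes by 0.8 kcal/mol, outside the rule's 0.5 kcal/mol; the hydroxymethyl member stays the lower member, at B3LYP-D3(BJ)/def2-SVP and at B3LYP-D3(BJ)/def2-TZVP.

How often such an estimate holds was counted on some computed cases of the class; for further cases it may hold less often.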